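Look at the groups on the reacting atoms in `C[c:2]1[n:4]o[c:3](N)[cH:9]1>>C[C:2]1=[CH:9][C:3]2(N)O[N:4]12`: a methyl group on C2, an amino group on C3, a hydrogen on C9, and N4 bonded to the ring oxygen. What changes in this step is this: a carbon-nitrogen bond forms, an aromatic carbon-carbon bond becomes a double bond, an aromatic carbon-carbon bond becomes a single bond, an aromatic carbon-nitrogen bond becomes a single bond, an aromatic carbon-oxygen bond becomes a single bond and an aromatic nitrogen-oxygen bond becomes a single bond; the class of this step holds steps that start from one molecule, taken from two public data sets and computed anew, that share one pattern of such changes with it. Membership goes by the changing bonds and by which of them share an atom, not by what else the molecule bears; the largest member has 10 non-hydrogen atoms. What is the reactant, then? It is an isoxazole, a ring of five atoms with the oxygen between N4 and C3 and with C9 between C3 and C2. Which atoms become new neighbours? C3 and N4, which share that oxygen: the C3-N4 bond forms across the ring. And the bonds around it? C3-C9 drops to a single bond, C2-N4 drops to a single bond, and C2-C9 rises to a double bond. Now you read the product, `C[C:2]1=[CH:9][C:3]2(N)O[N:4]12`, by what is new in it: a three-membered ring of C3, N4 and the oxygen, joined along the new bond to a four-membered ring of C3, C9, C2 and N4. C3 now bears the amino group, the oxygen, N4 and C9, each by a single bond. N4 bears three single bonds, to the oxygen, C2 and C3. The double bond of the product ends at C2, with its methyl group, and at C9, with its hydrogen. The geometries come from B3LYP-D3(BJ)/def2-SVP; the barriers, electronic energies in the gas phase, count from the minimum at the reactant end of the path. +0.4 kcal/mol: by so much this step's barrier moves from B3LYP/def2-SVP, 80.0 kcal/mol, to B3LYP-D3(BJ)/def2-SVP, 80.4 kcal/mol. Over 33 steps of the class, computed alike, that change has a median of +0.4 kcal/mol; its middle eight tenths run from 0.0 kcal/mol to +0.7 kcal/mol: this step lies inside that span. The class's median move is small, +0.4 kcal/mol, so it is the allowance that counts; for a next step of this class computed alike, add the class's median to its barrier at B3LYP/def2-SVP and allow 0.4 kcal/mol either way for the barrier at B3LYP-D3(BJ)/def2-SVP: the sum lay that near in eight of ten or more of the steps counted. If nothing is added, this step's barrier at B3LYP/def2-SVP is 0.4 kcal/mol off the one at B3LYP-D3(BJ)/def2-SVP; once the median is added the distance is 0.0 kcal/mol (the sum: 80.4 kcal/mol): within the allowance. The 33 steps counted include this step.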